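Structures first, and nothing else: `C1CC[S:7]CC1.C=CC[CH2:5][Br:6]>>C=CC[CH2:5][S+:7]1CCCCC1.[Br-:6]`.

The first thought of the forecaster: the sulfur should attack C5 from the side opposite the bromine. As drawn, from left to right, this step is a bimolecular alkylation of a sulfide by an alkyl halide to a sulfonium salt. Partner A is `C1CC[S:7]CC1`, which bears S7, and partner B is `C=CC[CH2:5][Br:6]`, which bears C5 and Br6.

I read the drawing before anything else. Partner A is a ring of six atoms, five of them carbon and one sulfur. Its sulfur has two carbon neighbours and no formal charge. Partner B is an open chain with a terminal double bond. One methylene stands between that double bond and C5, and C5 carries Br6. So S7-C5 forms and C5-Br6 breaks. The ring and the double bond stay as drawn. On the right, S7 carries three carbons and a positive charge, and Br6 stands alone as bromide. Two neutral molecules go in and two ions come out. That much I can commit to from the drawing alone.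

Now the forecaster's path to its numbers. The forecaster reasoned that the unbranched carbon would leave the approach open. It thought that the lone pairs of the sulfur would be accessible. It argued that a soft, polarizable sulfur would suit a soft bromide leaving group, and that this would keep the barrier in check. It reasoned that bringing two molecules together would add an entropy penalty to the free energy barrier. From those two pulls the forecaster guessed a value for that barrier. The forecaster expected C5-Br6 to be stretched at the transition state. It expected S7-C5 to be still long there. The forecaster guessed a length for each. The forecaster concluded that loss of the bromide and gain of the sulfur would be roughly equally accomplished, and that this would make the transition state central.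

I put the forecast down now and go through the calculation, one question at a time. What shape does the path have? The path runs in one stage. The saddle point carries a single imaginary frequency of 376i cm-1.

I take the bond that breaks. The path opens with a C5-Br6 distance of 1.99 Å at the reactant end of the path, and the optimised saddle point has a C5-Br6 distance of 2.54 Å at the transition state. The forecast of 2.45 Å for C5-Br6 was 0.09 Å too short, which counts as a hit.

Now the bond that forms. The same structure has an S7-C5 distance of 2.55 Å. The forecast of 2.45 Å for S7-C5 was 0.10 Å too short, which counts as a hit. The path closes with an S7-C5 distance of 1.83 Å at the product end of the path.

Lengths alone leave me short of an answer, so I turn to the electrons. One convention applies from here on: charges are IAO charges and bond orders are Wiberg bond orders in the IAO basis. How far have the two bonds come? The saddle point shows an S7-C5 bond order of 0.36 at the transition state and a C5-Br6 bond order of 0.45. S7-C5 stands at 37% of its change in bond order, and C5-Br6 stands at 54% of its change in bond order. On average the two forming and breaking bonds stand at 45% of their change in bond order, with a synchronicity of 0.81 at the transition state. The blind forecast that the transition state would be central holds: this is a central transition state.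

Where does the charge go? I follow three atoms. The path opens with S7 with a charge of 0.01 e at the reactant end of the path, and the saddle point has S7 with a charge of 0.21 e at the transition state. The second atom shows C5 with a charge of -0.24 e at the reactant end of the path, then C5 with a charge of -0.12 e at the transition state. The third shows Br6 with a charge of -0.14 e at the reactant end of the path, then Br6 with a charge of -0.64 e at the transition state.

Which orbitals face each other? Partner A has the HOMO of partner A at -6.2 eV at B3LYP-D3(BJ)/ma-def2-SVP (with p functions on hydrogen). Partner B has the LUMO of partner B at -0.6 eV at B3LYP-D3(BJ)/ma-def2-SVP (with p functions on hydrogen). The gap from the HOMO of partner B to the LUMO of partner A at B3LYP-D3(BJ)/ma-def2-SVP (with p functions on hydrogen), 7.7 eV, is larger than the gap from the HOMO of partner A to the LUMO of partner B at B3LYP-D3(BJ)/ma-def2-SVP (with p functions on hydrogen), 5.7 eV.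

Now I need energies, and they come with a convention: what follows is free energy (harmonic, 1 M) at B3LYP-D3(BJ)/ma-def2-SVP (with p functions on hydrogen) in a conductor-like polarizable continuum model of acetonitrile wherever nothing else is named, with each barrier counted from the separated molecules; the geometries were optimised in that medium too. What do the two partners pay at the saddle point? The electronic distortion energy of partner A at B3LYP-D3(BJ)/ma-def2-SVP (with p functions on hydrogen) in a conductor-like polarizable continuum model of acetonitrile, 0.3 kcal/mol, is smaller than that of partner B, 22.4 kcal/mol. Against that stands an electronic interaction energy of -11.7 kcal/mol between the two distorted partners at the transition state at B3LYP-D3(BJ)/ma-def2-SVP (with p functions on hydrogen) in a conductor-like polarizable continuum model of acetonitrile. The 0.3 kcal/mol of electronic energy to distort partner A, the 22.4 kcal/mol of electronic energy to distort partner B and the electronic interaction energy of -11.7 kcal/mol between them add up to the barrier of 11.0 kcal/mol in electronic energy above the separated molecules at B3LYP-D3(BJ)/ma-def2-SVP (with p functions on hydrogen) in a conductor-like polarizable continuum model of acetonitrile.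

What does the medium do to this? Going from the gas phase to a conductor-like polarizable continuum model of acetonitrile at B3LYP-D3(BJ)/ma-def2-SVP (with p functions on hydrogen), both on the geometries optimised in a conductor-like polarizable continuum model of acetonitrile, in electronic energy, lowers the barrier, counted from the separated molecules, by 6.9 kcal/mol.

And the whole step, from one side of the arrow to the other? The calculation arrives at a reaction energy in free energy (harmonic, 1 M) between the separate, relaxed molecules of the two sides at B3LYP-D3(BJ)/ma-def2-SVP (with p functions on hydrogen) in a conductor-like polarizable continuum model of acetonitrile that comes to -4.3 kcal/mol.

I try other functionals on the same structures. One gives a barrier of 27.7 kcal/mol in free energy (harmonic, 1 M) above the separated molecules at M06-2X/def2-TZVP//B3LYP-D3(BJ)/ma-def2-SVP (with p functions on hydrogen) in a conductor-like polarizable continuum model of acetonitrile. A second gives a barrier of 27.2 kcal/mol in free energy (harmonic, 1 M) above the separated molecules at ωB97M-V/def2-TZVP//B3LYP-D3(BJ)/ma-def2-SVP (with p functions on hydrogen) in a conductor-like polarizable continuum model of acetonitrile. A third gives a barrier of 27.3 kcal/mol in free energy (harmonic, 1 M) above the separated molecules at ωB97X-D/def2-TZVP//B3LYP-D3(BJ)/ma-def2-SVP (with p functions on hydrogen) in a conductor-like polarizable continuum model of acetonitrile.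

One number remains, the one I have been working toward: a barrier of 20.0 kcal/mol in free energy (harmonic, 1 M) above the separated molecules at B3LYP-D3(BJ)/ma-def2-SVP (with p functions on hydrogen) in a conductor-like polarizable continuum model of acetonitrile. The blind forecast of 22.0 kcal/mol for the barrier in free energy (harmonic, 1 M) above the separated molecules at B3LYP-D3(BJ)/ma-def2-SVP (with p functions on hydrogen) in a conductor-like polarizable continuum model of acetonitrile was 2.0 kcal/mol too high, which counts as a hit.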